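The question is how high the barrier of the step `CC(C)[C:2]1=[CH:9][C:7](=O)[C@@H:8]1C#N>>CC(C)/[C:2]([CH:9]=[C:7]=O)=[CH:8]\C#N` stands, what length C7-C8 reaches at the transition state and what that transition state looks like. The forecaster pictured the cleavage of the ring bond C7-C8 as the only event of the step. As drawn, from left to right, this step is an electrocyclic ring opening of a cyclobutenone to a vinylketene. The ring of the reactant has four atoms. C2 bears the isopropyl group, C8 bears the cyano group and C7 bears the carbonyl oxygen, while C9 carries a hydrogen and links C2 to C7. As drawn, C7-C8 breaks, C7-C9 rises to a double bond, C2-C8 rises to a double bond and C9-C2 drops to a single bond.

The forecaster expected the cyano group on C8 to rotate inward and to interact with the electrons of the breaking bond, but it mistook the direction of rotation, which for the drawn E product is outward. On the forecaster's premise, that interaction should lower the barrier. The carbonyl group was thought to lengthen and weaken the adjacent ring bond. The ketene should also be stabilised, and the opening should not be strongly uphill. The forecaster judged the isopropyl group on C2 too remote to change the barrier much. The forecaster inferred its barrier from these effects. The forecaster assumed a partly broken bond and a partly formed new pi system at the saddle point, and it derived its length for C7-C8 from that picture. The step should lie close to thermoneutral, so the transition state should be central.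

The calculation locates a saddle point with a single imaginary frequency of 507i cm-1, and the path has a single stage. The optimised structures have C7-C8 measuring 1.60 Å at the reactant end of the path and C7-C8 measuring 2.12 Å at the transition state. The forecast of 2.12 Å for C7-C8 came out exactly right, which counts as a hit.

Energies come next, and barriers are counted from the minimum at the reactant end of the path; unless something else is named they are given in electronic energy, in the gas phase, at ωB97M-V/def2-TZVP//B3LYP-D3(BJ)/def2-SVP. The calculation gives a barrier of 21.7 kcal/mol in electronic energy above the minimum at the reactant end of the path at ωB97M-V/def2-TZVP//B3LYP-D3(BJ)/def2-SVP in the gas phase. The blind forecast of 26.0 kcal/mol for the barrier in electronic energy above the minimum at the reactant end of the path at ωB97M-V/def2-TZVP//B3LYP-D3(BJ)/def2-SVP in the gas phase came out 4.3 kcal/mol too high. The balance of the step is a reaction energy of -2.1 kcal/mol in electronic energy between the minima at the two ends of the path at ωB97M-V/def2-TZVP//B3LYP-D3(BJ)/def2-SVP in the gas phase.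

For the look of the transition state, charges are IAO charges and bond orders are Wiberg bond orders in the IAO basis, at B3LYP-D3(BJ)/def2-SVP. The carbonyl carbon appears as C7 with a charge of 0.39 e at the reactant end of the path and C7 with a charge of 0.42 e at the transition state. The carbon bearing the cyano group appears as C8 with a charge of -0.21 e at the reactant end of the path and C8 with a charge of -0.31 e at the transition state. The breaking bond has a C7-C8 bond order of 0.39, and C7-C8 has made 58% of its change in bond order. The other three bonds of the ring skeleton show a C7-C9 bond order of 1.30, a C2-C8 bond order of 1.20 and a C9-C2 bond order of 1.46. On the position of the saddle point, the blind forecast that the transition state would be central holds: the saddle point is central.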